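`[CH:1]#[N+:8][NH-:9].O=[N+]([O-])/[CH:6]=[CH:5]/C1CC1`

The atoms that matter here make a ring of five at the transition state: C1, N8 and N9 from the small three-atom partner, C5 and C6 from the nitroalkene. The first partner is `[CH:1]#[N+:8][NH-:9]`, a chain of carbon, nitrogen and nitrogen that carries a formal positive charge on N8 and a formal negative charge on N9. The second is `O=[N+]([O-])/[CH:6]=[CH:5]/C1CC1`, an alkene with a nitro group on C6 and a cyclopropyl group on C5, the two groups on opposite sides of the double bond as drawn.

The product is `O=[N+]([O-])[C@@H:6]1[CH:1]=[N:8][NH:9][C@H:5]1C1CC1`. Reading it against the starting materials, C1-C6 forms and N9-C5 forms. That closes a five-membered ring with two adjacent nitrogens. Within it, C1-N8 is drawn as a triple bond at the start and as a double bond at the end. C6-C5 drops to a single bond. The nitro group stays on C6 and the cyclopropyl group stays on C5, and both carbons are stereocentres in the product. The carbon end of the three-atom chain goes to the carbon that bears the nitro group; the nitrogen end goes to the carbon that bears the cyclopropyl group.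

For somebody who wants to picture this reaction, several things are open. How high is the barrier? Where along the path does the transition state lie? Does the ring close in one go, or is there a stop on the way? And how far has each of the two new bonds come at the points where one can look?

Two conventions are needed for what comes next. As to energies, what follows is electronic energy at B3LYP-D3(BJ)/def2-SVP in the gas phase wherever nothing else is named, with each barrier counted from the complex of the two partners. As to the bonds, bond orders are Wiberg bond orders in the IAO basis and charges are IAO charges.

Start at the reactant end and look at the two gaps that have to close, one between carbon and carbon, one between nitrogen and carbon. In the calculation, at 1% of the stretch of the path in which the bonds change the electronic energy at B3LYP-D3(BJ)/def2-SVP in the gas phase is 6.3 kcal/mol above the complex of the two partners, with C1-C6 at 2.76 Å (bond order 0.05), N9-C5 at 2.64 Å (0.07).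

Next, the top of the hill. The computed path shows a barrier of 11.7 kcal/mol in electronic energy above the complex of the two partners at B3LYP-D3(BJ)/def2-SVP in the gas phase. With the same geometries, the second method gives a barrier of 11.4 kcal/mol in electronic energy above the complex of the two partners at ωB97M-V/def2-TZVP//B3LYP-D3(BJ)/def2-SVP in the gas phase.

Where on the path does that top stand? The two contacts are again the thing to watch: at 37% of the stretch of the path in which the bonds change the electronic energy at B3LYP-D3(BJ)/def2-SVP in the gas phase is 11.7 kcal/mol above the complex of the two partners, with C1-C6 at 2.33 Å (bond order 0.24), N9-C5 at 2.29 Å (0.27). On the position, judged by how far the bond changes have come, the transition state is early.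

What of the question of a stop on the way? Here the path has a single stage.

Beyond the top, each new bond has a midpoint of its own that can be located. For the carbon-carbon contact, C1-C6 is half changed at 55% of the stretch of the path in which the bonds change. For the nitrogen-carbon contact, N9-C5 is half changed at 55% of that stretch.

What remains is the product end, where the ring is closed and the two new bonds can be compared with the lengths at the start. The thing to look at is again the pair of lengths with their bond orders, and where the energy stands relative to the starting complex: at 99% of the stretch of the path in which the bonds change the electronic energy at B3LYP-D3(BJ)/def2-SVP in the gas phase is 40.2 kcal/mol below the complex of the two partners, with C1-C6 at 1.58 Å (bond order 0.95), N9-C5 at 1.64 Å (0.89).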